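Which bonds have to be made and broken in `CC(C)(C)/[CH:5]=[CH:7]/[CH2:6][N+:3](C)(C)[O-:8]>>CC(C)(C)[C@H:5]([CH:7]=[CH2:6])[O:8][N:3](C)C`? C5-O8 has to be made and C6-N3 has to be broken. The step drawn here, read from left to right, is a [2,3]-Meisenheimer rearrangement of an allylic amine oxide.

What is the reactant? It is a neutral molecule with two formal charges: N3 carries the positive charge and O8, bound to it, the negative one. Besides O8, N3 bears two methyl groups and the methylene carbon C6. C6 is joined to C7, and C7 is joined by a double bond to C5, drawn trans. What sits at C5? A tert-butyl group and one hydrogen, while C7 carries one hydrogen. The chain from O8 runs through N3, C6 and C7 to C5, five atoms in all.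

And the product? C5-O8 is the new bond, and C5 is a stereocentre bearing O8, the tert-butyl group and its hydrogen. C5-C7 drops to a single bond and C7-C6 rises to a double bond, with C6 as a methylene end. O8 is a bridge between C5 and N3, and the product carries no formal charges.

Barriers from the reactant at its lowest located minimum, in electronic energy, in the gas phase, on geometries optimised at B3LYP-D3(BJ)/def2-SVP. 9.6 kcal/mol at B3LYP-D3(BJ)/def2-SVP, 13.6 kcal/mol at B3LYP-D3(BJ)/def2-TZVP: this step's barrier moves by +4.0 kcal/mol between the two. The class's own record, 33 steps computed alike: a median move of +2.4 kcal/mol, eight of ten from +1.1 kcal/mol to +3.2 kcal/mol: this step lies over the upper end of that span. For a next step computed alike expect the barrier at B3LYP-D3(BJ)/def2-TZVP within 1.3 kcal/mol of its barrier at B3LYP-D3(BJ)/def2-SVP plus the class's median: eight of ten or more of the counted steps lay inside. With nothing added this step's barriers at B3LYP-D3(BJ)/def2-SVP and at B3LYP-D3(BJ)/def2-TZVP lie 4.0 kcal/mol apart; adding the median gives 12.0 kcal/mol and leaves 1.6 kcal/mol: outside the allowance. The 33 steps counted include this step. This step's barrier is better taken from ωB97M-V/def2-TZVP, which on the same geometries gives 20.6 kcal/mol.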